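The forecaster saw the structures, the bonds that change, the level and the medium. What it could not see was any number from the calculation. The reaction as drawn is `N[C:8](O)=[O:3].C[CH:5](C)[CH3:4]>>C[C:5](C)=[CH2:4].N[CH:8](O)[OH:3]`. Partner A is `C[CH:5](C)[CH3:4]`, which bears H5, C4, C5 and H4, and partner B is `N[C:8](=[O:3])O`, which bears O3 and C8. Reading the drawing as one would at the bench, H5 leaves C5 for C8, and H4 leaves C4 for O3. C8 carries an amino group and a hydroxy group next to its double bond to O3. Two bonds form, H5-C8 and H4-O3, and two break, C5-H5 and C4-H4, while C5-C4 rises to a double bond and C8-O3 drops to a single bond. The reacting atoms form a ring of six atoms at the transition state.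

The forecaster reasoned that turning C8 into a tetrahedral carbon would throw away the conjugation with its amino and hydroxy groups. It argued that two strong carbon-hydrogen bonds would be traded for one carbon-carbon pi bond. From this the forecaster concluded that the step would be clearly endothermic and that the transition state would lie late. The forecaster expected the transfer of H5 to C8 to be hydride-like, and it thought that the two groups on C8 would make that carbon a poor acceptor and push the barrier up. It also judged that breaking two carbon-hydrogen bonds at once through a strained cycle should demand a great deal of activation. For the geometry, the forecaster expected C5-H5 to be stretched well past its normal length and H5-C8 to be only slightly longer than its finished length.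

Now the calculation. For the energies, the level is ωB97M-V/def2-TZVP//B3LYP-D3(BJ)/def2-SVP in the gas phase and the energies are given in electronic energy, unless something else is named; a barrier is counted from the separated molecules. The balance between the two sides comes to a 37.9 kcal/mol reaction energy in electronic energy between the separate, relaxed molecules of the two sides at ωB97M-V/def2-TZVP//B3LYP-D3(BJ)/def2-SVP in the gas phase. One figure for the climb is a barrier of 66.5 kcal/mol in electronic energy above the separated molecules at B3LYP-D3(BJ)/def2-SVP in the gas phase. A second figure is a barrier of 72.8 kcal/mol in electronic energy above the separated molecules at ωB97M-V/def2-TZVP//B3LYP-D3(BJ)/def2-SVP in the gas phase. The blind forecast of 68.0 kcal/mol for the barrier in electronic energy above the separated molecules at ωB97M-V/def2-TZVP//B3LYP-D3(BJ)/def2-SVP in the gas phase lies 4.8 kcal/mol under the calculated value.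

Bending the alkane into shape takes 66.0 kcal/mol of electronic energy to distort partner A into its transition-state shape at B3LYP-D3(BJ)/def2-SVP in the gas phase. Partner B asks for 39.8 kcal/mol of electronic energy to distort partner B into its transition-state shape at B3LYP-D3(BJ)/def2-SVP in the gas phase. Against these costs stands an electronic interaction energy of -39.2 kcal/mol between the two distorted partners at the transition state at B3LYP-D3(BJ)/def2-SVP in the gas phase.

The optimised structure at the top of the climb has a single imaginary frequency of 1605i cm-1. In that motion, H4-O3 makes up 41% of the stretching of the four forming and breaking bonds in the imaginary mode, and C4-H4 makes up 41% of the stretching of the four forming and breaking bonds in the imaginary mode. Along the path the bonds change in one stage.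

Next come the lengths. For the bond that H5 leaves, the path has C5-H5 at 1.10 Å at the reactant end of the path and then C5-H5 at 1.49 Å at the transition state. The forecast of 1.45 Å for C5-H5 is 0.04 Å shorter than the calculated value and counts as a hit. The new bond at C8 comes to H5-C8 at 1.11 Å at the product end of the path, against H5-C8 at 1.23 Å at the transition state. The forecast of 1.38 Å for H5-C8 is 0.15 Å longer than the calculated value. On the other side of the ring, the bond that H4 leaves has C4-H4 at 1.10 Å at the reactant end of the path and then C4-H4 at 1.36 Å at the transition state.

To look at the bonds themselves, the bond orders are of Wiberg's kind, in the IAO basis and the charges are IAO charges, at B3LYP-D3(BJ)/def2-SVP. The two bonds that break keep a C5-H5 bond order of 0.32 at the transition state and a C4-H4 bond order of 0.45. The two that form show an H5-C8 bond order of 0.60 and an H4-O3 bond order of 0.43. The skeleton bonds stand at a C5-C4 bond order of 1.34 and a C8-O3 bond order of 1.24. On average the four forming and breaking bonds stand at 60% of their change in bond order, and the calculation gives a synchronicity of 0.93 at the transition state. The blind forecast that the transition state would be late does not hold: the transition state is central.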